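Exam question: follow the reaction `O=c1o[cH:2][c:7](-c2ccccc2)[cH:5][cH:9]1.Br[C:6]#[CH:1]>>O=C1O[C@H:2]2[C:7](c3ccccc3)=[CH:5][C@@H:9]1[CH:1]=[C:6]2Br` along its path from the reactant end to the product end, and state where the transition state lies and how high the barrier stands.

At the reactant end stand `O=c1[cH:9][cH:5][c:7](-c2ccccc2)[cH:2]o1` and `[CH:1]#[C:6]Br`. The first partner is a six-membered ring of five carbons and one oxygen, with a carbonyl group beside the ring oxygen. The ring oxygen is bonded to C2, and from C2 the ring runs through C7 and C5 to C9, which is bonded to the carbonyl carbon. C7 carries the phenyl group. The other partner is a chain of two carbons, C1 and C6, joined by a triple bond; C6 carries the bromine and C1 the hydrogen.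

As drawn, from left to right, this step is a Diels-Alder reaction of a 2-pyrone with an alkyne.

The drawn product `O=C1O[C@@H:2]2[C:6](Br)=[CH:1][C@H:9]1[CH:5]=[C:7]2c1ccccc1` has two new bonds, C9-C1 and C2-C6. C9 and C2 are then linked by three bridges: C1 and C6, C5 and C7, and the carbonyl carbon with the ring oxygen. Along the way C5-C7 rises to a double bond, C9-C5 and C7-C2 drop to a single bond, and C1-C6 is drawn double on the product side, with the bromine still on C6.

From the structures the reasoning now turns to the calculation. What follows is electronic energy at B3LYP-D3(BJ)/def2-SVP in the gas phase wherever nothing else is named, with each barrier counted from the complex of the two partners. By bond order is meant the Wiberg bond order in the IAO basis.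

The atoms to watch are the pairs C9 with C1 and C2 with C6. 2% into the stretch of the path in which the bonds change, the electronic energy at B3LYP-D3(BJ)/def2-SVP in the gas phase stands at 13.0 kcal/mol above the complex of the two partners; C9-C1 is 2.66 Å long (bond order 0.05), C2-C6 is 2.62 Å long (0.06).

Where does the transition state lie? The transition state lies at 37% of the stretch of the path in which the bonds change.

How far have the bond changes come there? Judged by how far the bond changes have come at the transition state, 31% on average (under 40% early, over 60% late), the transition state is early; the per cent of the stretch says where it lies on the way, which is another measure.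

How high is the barrier? The path shows a barrier in electronic energy above the complex of the two partners at B3LYP-D3(BJ)/def2-SVP in the gas phase that comes to 23.4 kcal/mol. Computed beside it is a barrier in electronic energy above the complex of the two partners at ωB97M-V/def2-TZVP//B3LYP-D3(BJ)/def2-SVP in the gas phase that comes to 26.2 kcal/mol.

The path runs in one stage.

The pairs C9 with C1 and C2 with C6 come up once more. 50% into the stretch of the path in which the bonds change, the electronic energy at B3LYP-D3(BJ)/def2-SVP in the gas phase stands at 20.4 kcal/mol above the complex of the two partners; C9-C1 is 2.24 Å long (bond order 0.44), C2-C6 is 2.03 Å long (0.54).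

The point at 50% of that stretch is not the path's end: its energy stands 58.7 kcal/mol above the minimum at the product end of the path. The calculation puts the step at a reaction energy of -38.3 kcal/mol in electronic energy between the minima at the two ends of the path at B3LYP-D3(BJ)/def2-SVP in the gas phase.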